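Take the step as drawn and read it with me from the structures: `C/[N:5]=[N+:9](\C)[N-:2]C(=O)C(F)(F)F.C[C:6](CC#N)=[CH2:7]>>C[N:5]1[N:9](C)[N:2](C(=O)C(F)(F)F)[C@:6](C)(CC#N)[CH2:7]1`. The step drawn here, read from left to right, is a 1,3-dipolar cycloaddition of an azimine to an alkene.

What sits on the reacting atoms of the azimine `C/[N:5]=[N+:9](\C)[N-:2]C(=O)C(F)(F)F`? You see three nitrogens in a row. At one end stands N5, which carries a methyl group and is joined by a double bond to N9. N9 is the middle atom of the chain; it carries a second methyl group and the formal positive charge. At the other end stands N2, which carries the formal negative charge and is bonded to the carbonyl carbon of a trifluoroacetyl group.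

And the alkene `C[C:6](CC#N)=[CH2:7]`? Its double bond joins C6 and C7. C7 is a methylene end with two hydrogens. C6 carries two carbon groups, a methyl group and a cyanomethyl group, and no hydrogen. The methylene of the cyanomethyl group stands between C6 and the cyano group.

Which bonds change? Two bonds form: N5-C7 joins the methylene end to one terminal nitrogen, and N2-C6 joins the substituted alkene carbon to the other terminal nitrogen. N5-N9 drops to a single bond. C7-C6 drops to a single bond as well. No bond breaks.

What is new in the product `C[N:5]1[CH2:7][C@@:6](C)(CC#N)[N:2](C(=O)C(F)(F)F)[N:9]1C`? It holds a five-membered ring of three nitrogens and two carbons, and the formal charges are gone. C6 is now a stereocentre, bearing N2, C7, the methyl group and the cyanomethyl group.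

Counted from the separated molecules: electronic energies, gas phase, geometries from B3LYP-D3(BJ)/def2-SVP throughout. The transition state computed for this step is the endo one. The barrier of this step: 6.8 kcal/mol at B3LYP-D3(BJ)/def2-SVP; 13.8 kcal/mol at B3LYP-D3(BJ)/def2-TZVP; the move, +7.0 kcal/mol. For that change the class's median is +6.4 kcal/mol over 154 steps computed alike; eight of ten lie between +4.5 kcal/mol and +7.8 kcal/mol; this step lies inside that span. For a next step of this class computed alike: add the class's median to the barrier at B3LYP-D3(BJ)/def2-SVP and allow for 1.9 kcal/mol: so near the sum came to the barrier at B3LYP-D3(BJ)/def2-TZVP in eight of ten or more of these steps. For this step the sum is 13.2 kcal/mol and the barrier at B3LYP-D3(BJ)/def2-TZVP 13.8 kcal/mol: 0.6 kcal/mol apart, within the allowance.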